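Look at what sits on the reacting carbons in `OC/[C:8](=[CH:4]\CCC[CH:1]=[CH2:2])[CH:9]=[CH2:7]>>OC[C:8]1=[CH:9][CH2:7][CH2:2][C@H:1]2CCC[C@@H:4]21`. C8 carries a hydroxymethyl group, C4 carries a chain of three methylene groups that runs to C1, and C2 and C7 are methylene ends. C9 has only a hydrogen.

As drawn, from left to right, this step is an intramolecular Diels-Alder reaction.

The diene runs C4, C8, C9, C7, and the chain ties it to the alkene of C1 and C2. C4-C1 forms at the chain end, and C7-C2 forms between the two methylene ends. C1-C2 drops to a single bond, C4-C8 drops to a single bond, C9-C7 drops to a single bond, and C8-C9 rises to a double bond. The product as drawn has a six-membered ring fused to a five-membered ring, and the hydroxymethyl group stays on C8.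

When I read a barrier in a paper, I want its level beside it. Here the saddle point and the minima on both sides were optimised at B3LYP-D3(BJ)/def2-SVP, and the ring fusion at that saddle point is trans. Every other level below is a single point on those geometries. How high is the barrier at the level of the optimisation? What do the other levels give for this step, and how far do their numbers sit from that one?

Unless something else is named, barriers are counted from the reactant at its lowest located minimum and given in electronic energy, in the gas phase, at B3LYP-D3(BJ)/def2-SVP. The calculation gives this step a barrier of 24.1 kcal/mol in electronic energy above the reactant at its lowest located minimum at B3LYP-D3(BJ)/def2-SVP in the gas phase.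

Now the single points, level by level. The first one shows a barrier of 26.9 kcal/mol in electronic energy above the reactant at its lowest located minimum at B3LYP/def2-SVP//B3LYP-D3(BJ)/def2-SVP in the gas phase. A change of basis set brings a barrier of 26.2 kcal/mol in electronic energy above the reactant at its lowest located minimum at B3LYP-D3(BJ)/def2-TZVP//B3LYP-D3(BJ)/def2-SVP in the gas phase. The next single point, with another functional on that basis set, has a barrier of 28.2 kcal/mol in electronic energy above the reactant at its lowest located minimum at M06-2X/def2-TZVP//B3LYP-D3(BJ)/def2-SVP in the gas phase. The last one, on the basis set of the optimisation, has a barrier of 27.5 kcal/mol in electronic energy above the reactant at its lowest located minimum at ωB97X-D/def2-SVP//B3LYP-D3(BJ)/def2-SVP in the gas phase.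

What about the product end of the step? The level of the optimisation shows a -33.5 kcal/mol reaction energy in electronic energy between the reactant and the product, each at its lowest located minimum at B3LYP-D3(BJ)/def2-SVP in the gas phase. The first two single points show a -32.5 kcal/mol reaction energy in electronic energy between the reactant and the product, each at its lowest located minimum at B3LYP/def2-SVP//B3LYP-D3(BJ)/def2-SVP in the gas phase and a -28.1 kcal/mol reaction energy in electronic energy between the reactant and the product, each at its lowest located minimum at B3LYP-D3(BJ)/def2-TZVP//B3LYP-D3(BJ)/def2-SVP in the gas phase. The other two show a -34.0 kcal/mol reaction energy in electronic energy between the reactant and the product, each at its lowest located minimum at M06-2X/def2-TZVP//B3LYP-D3(BJ)/def2-SVP in the gas phase and a -41.8 kcal/mol reaction energy in electronic energy between the reactant and the product, each at its lowest located minimum at ωB97X-D/def2-SVP//B3LYP-D3(BJ)/def2-SVP in the gas phase.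

Now back to the barrier, with each single point placed beside the level of the optimisation, in the same order. For the first single point, set against B3LYP-D3(BJ)/def2-SVP, B3LYP/def2-SVP//B3LYP-D3(BJ)/def2-SVP raises the barrier, counted from the reactant at its lowest located minimum, by 2.8 kcal/mol; both barriers are in electronic energy in the gas phase. For the change of basis set, set against B3LYP-D3(BJ)/def2-SVP, B3LYP-D3(BJ)/def2-TZVP//B3LYP-D3(BJ)/def2-SVP raises the barrier, counted from the reactant at its lowest located minimum, by 2.1 kcal/mol; both barriers are in electronic energy in the gas phase. For the next functional on that basis set, set against B3LYP-D3(BJ)/def2-SVP, M06-2X/def2-TZVP//B3LYP-D3(BJ)/def2-SVP raises the barrier, counted from the reactant at its lowest located minimum, by 4.1 kcal/mol; both barriers are in electronic energy in the gas phase. For the last single point, set against B3LYP-D3(BJ)/def2-SVP, ωB97X-D/def2-SVP//B3LYP-D3(BJ)/def2-SVP raises the barrier, counted from the reactant at its lowest located minimum, by 3.4 kcal/mol; both barriers are in electronic energy in the gas phase.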